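`[CoH:3]<-1(<-[CH:2](=[CH2:1]1)COC[C@H]1CN(C)CC[C@@H]1c1ccc(cc1)Cl)(<-[C-]#[O+])(<-[C-:4]#[O+])<-[C-]#[O+]`

The organic partner is an allyl ether, held side-on on Co3 through its alkene carbons C1 and C2, and the arm on C2 ends in a methylpiperidine ring carrying a chlorophenyl group: `[CoH:3]<-1(<-[CH:2](=[CH2:1]1)COC[C@H]1CN(C)CC[C@@H]1c1ccc(cc1)Cl)(<-[C-]#[O+])(<-[C-:4]#[O+])<-[C-]#[O+]>>[Co:3](<-[C-]#[O+])([C@H:2]([CH3:1])COC[C@@H]1[C@H](CCN(C)C1)c1ccc(Cl)cc1)(<-[C-:4]#[O+])<-[C-]#[O+]`. Arrows in the drawing mark atoms through which ligands lend electrons to the metal, and arrows from neighbouring carbons stand for one side-on hold. The ligands on Co3 at the start include three carbon monoxide ligands, and H3 and the alkene complete the set. The drawing shows an insertion of an alkene into a cobalt-hydrogen bond that gives the branched alkyl. C1-H3 forms, C1-C2 drops from a double to a single bond, and Co3-H3 and Co3-C1 pass into an agostic contact, and C2 ends up bonded to Co3 as the alkyl carbon. Behind both geometries and energies stands OrbMol v2, a neural network potential; OrbMol v2 was fitted to ωB97M-V/def2-TZVPD, and a small network taught at that level on similar steps corrected energies and geometries alike. The drawing leaves it out, but at the end H3 and C1 are still held by Co3, an agostic contact. This is a single step of the cycle, from a complex treated as already formed. The complex was taken as a singlet at all three points. Forms with the ligands rearranged were not computed, and no other reactive group of the molecule was examined.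

The forecaster was given the drawing, the kind of step, the method and a note on the starting form, and no number. The forecaster read the metal as a full centre that gave up a coordination site on insertion, and it judged the hydride fairly mobile, with the carbon monoxide ligands drawing electron density off the metal. It reasoned that C4, from its place on the metal, weakened Co3-H3 and helped the transfer. It expected the alkene to turn into line with Co3-H3 first, giving up some back-donation, and it counted that turn, along with the ether arm on C2, as a cost on the barrier. It also judged that delivering H3 to C1 put the metal on the hindered C2, and it settled on a modest barrier, above that of a bare small alkene. For the end it expected an unsaturated alkyl held by an agostic contact, and it reasoned that neither the ether oxygen nor the remote amine offered the metal a useful hold. It weighed the new carbon-hydrogen bond against the lost alkene hold and a strained branched alkyl, and it called the step roughly thermoneutral, a touch uphill. It pictured the saddle point as a tight arrangement with the hydride still largely on the metal, Co3-H3 barely stretched and C1-H3 still long.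

Now for what the calculation found. The measure is gas-phase electronic energy, from the starting form. The step has a 5.8 kcal/mol barrier. The barrier rests on a single initial conformer. The guess for the barrier, 9.0 kcal/mol, proved 3.2 kcal/mol too high. The step ends 4.5 kcal/mol below its start, and the guess of 2.0 kcal/mol for the end minus the start ended up 6.5 kcal/mol too high. Keep in mind that zero-point energy is left out of the electronic energies, and a hydrogen moves in this step.

On to the geometry, starting with how the metal centre is arranged. At the start the alkene lies across the line from Co3 to H3, and at the saddle point it is still partly turned. On Co3, C4 starts opposite H3, and at the end it stands beside H3. Next comes the hydrogen in transit. At the transition state C1-H3 is 1.69 Å, at the end 1.16 Å, and for C1-H3 in the transition state the guess came to 1.70 Å, 0.01 Å too long. Co3-H3 reads 1.49 Å at the saddle point, against 1.47 Å at the start and 1.75 Å at the end, and on Co3-H3 at the saddle the forecaster said 1.53 Å, which is 0.04 Å too long. Then the alkene carbons, first on the metal and then with each other. Co3-C1 runs from 2.07 Å at the start to 2.10 Å in the transition state and to 2.21 Å at the end. Co3-C2 runs from 2.06 Å at the saddle point to 1.96 Å at the end, and C2-C1 reads 1.40 Å at the transition state, against 1.39 Å at the start and 1.50 Å at the end. Last, two readings worth noting down for the saddle point picture. At the start Co3-C4 is 1.83 Å, at the saddle point 1.79 Å, at the end 1.79 Å, and the angle Co3-H3-C1 measures 82° at the transition state. The drawing fixed which carbon ends on cobalt, and the calculation did not choose it.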